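Let us put the step on the board, `Brc1ccc([SiH2:6][CH2:2][C:7]#[N:5])cc1>>Brc1ccc([SiH2:6][N:5]=[C:7]=[CH2:2])cc1`, and name what has to happen: Si6-N5 has to form and Si6-C2 has to break. C2 and N5 are both joined to C7, so silicon crosses that one carbon. C2-C7 is drawn single on the left and double on the right, and C7-N5 is drawn triple on the left and double on the right. The bromine-bearing ring and the two hydrogens stay on Si6 on both sides of the arrow. The step drawn here, read from left to right, is a 1,3 shift of silicon from carbon to nitrogen in alpha-silyl nitriles.

We have one set of structures to work with: the saddle point and the minima on both sides are optimised at B3LYP-D3(BJ)/def2-SVP, and every other level we take up today is a single point on those structures. Two questions stand open. How high is this saddle point above the reactant? And how far does that number differ from one level to the next, with the reaction energy written beside it?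

Here the level is B3LYP-D3(BJ)/def2-SVP in the gas phase, energies are told in electronic energy and a barrier is measured from the reactant at its lowest located minimum, save where something else is named. We begin where the geometries were found, and the calculation gives a barrier that comes to 54.5 kcal/mol above the reactant at its lowest located minimum, in electronic energy at B3LYP-D3(BJ)/def2-SVP in the gas phase. Beside it we write a reaction energy that comes to 8.8 kcal/mol between the reactant and the product, each at its lowest located minimum, in electronic energy at B3LYP-D3(BJ)/def2-SVP in the gas phase.

Now we hold the functional and change the basis set. The step carries a barrier that comes to 53.1 kcal/mol above the reactant at its lowest located minimum, in electronic energy at B3LYP-D3(BJ)/6-31G(d)//B3LYP-D3(BJ)/def2-SVP in the gas phase. The second entry in this row of the board is a reaction energy that comes to 11.2 kcal/mol between the reactant and the product, each at its lowest located minimum, in electronic energy at B3LYP-D3(BJ)/6-31G(d)//B3LYP-D3(BJ)/def2-SVP in the gas phase. With B3LYP-D3(BJ)/def2-SVP as the reference, B3LYP-D3(BJ)/6-31G(d)//B3LYP-D3(BJ)/def2-SVP gives a barrier, counted from the reactant at its lowest located minimum, that is 1.4 kcal/mol lower, in electronic energy in the gas phase.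

Next we go back to the basis set of the geometry's own level and change the functional. For this row the calculation has a barrier that comes to 52.9 kcal/mol above the reactant at its lowest located minimum, in electronic energy at PBE0-D3(BJ)/def2-SVP//B3LYP-D3(BJ)/def2-SVP in the gas phase. The product end of the row reads as a reaction energy that comes to 9.6 kcal/mol between the reactant and the product, each at its lowest located minimum, in electronic energy at PBE0-D3(BJ)/def2-SVP//B3LYP-D3(BJ)/def2-SVP in the gas phase. With B3LYP-D3(BJ)/def2-SVP as the reference, PBE0-D3(BJ)/def2-SVP//B3LYP-D3(BJ)/def2-SVP gives a barrier, counted from the reactant at its lowest located minimum, that is 1.6 kcal/mol lower, in electronic energy in the gas phase.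

We keep that functional and change the basis set once more, which opens a new row on the board. We enter a barrier that comes to 49.4 kcal/mol above the reactant at its lowest located minimum, in electronic energy at PBE0-D3(BJ)/def2-TZVP//B3LYP-D3(BJ)/def2-SVP in the gas phase. Next to that entry goes a reaction energy that comes to 8.3 kcal/mol between the reactant and the product, each at its lowest located minimum, in electronic energy at PBE0-D3(BJ)/def2-TZVP//B3LYP-D3(BJ)/def2-SVP in the gas phase. With B3LYP-D3(BJ)/def2-SVP as the reference, PBE0-D3(BJ)/def2-TZVP//B3LYP-D3(BJ)/def2-SVP gives a barrier, counted from the reactant at its lowest located minimum, that is 5.1 kcal/mol lower, in electronic energy in the gas phase.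

One row remains, with that same basis set and another functional. Here the saddle point stands at a barrier that comes to 49.9 kcal/mol above the reactant at its lowest located minimum, in electronic energy at M06-2X/def2-TZVP//B3LYP-D3(BJ)/def2-SVP in the gas phase. The row closes with a reaction energy that comes to 8.6 kcal/mol between the reactant and the product, each at its lowest located minimum, in electronic energy at M06-2X/def2-TZVP//B3LYP-D3(BJ)/def2-SVP in the gas phase. With B3LYP-D3(BJ)/def2-SVP as the reference, M06-2X/def2-TZVP//B3LYP-D3(BJ)/def2-SVP gives a barrier, counted from the reactant at its lowest located minimum, that is 4.6 kcal/mol lower, in electronic energy in the gas phase.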